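Question: how does the formyl group of `Cc1c[o+][c-:8][n:7]1[CH:6]=O` move from nitrogen to the neighbouring ring carbon to give `Cc1coc(C=O)n1`, and what does the shift cost?

Two bonds carry the whole step. C8-C6 forms and C6-N7 breaks. C6 is the carbon of the formyl group, bonded in the reactant to the ring nitrogen N7. C8 is the ring carbon between N7 and the ring oxygen; as drawn it bears a formal negative charge and the oxygen a formal positive one. In the product both formal charges are gone and C8 holds the formyl group. C8 and N7 are bonded to each other, so the migrating C6 closes a ring of three atoms with them on its way across.

How long are the two bonds while C6 sits between its old and its new partner? The optimised saddle point has lengths of 1.79 Å for C8-C6 and 1.66 Å for C6-N7 at the transition state. For reference, the path begins with C6-N7 measuring 1.41 Å at the reactant end of the path and finishes with C8-C6 measuring 1.47 Å at the product end of the path.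

How far has each bond come at that point? For this reading, bond orders are Wiberg bond orders in the IAO basis and charges are IAO charges. In these terms C8-C6 stands at 50% of its change in bond order at the transition state, while C6-N7 stands at 45% of its change in bond order. As for the location of the saddle point, this is a central transition state.

Is there any sequence in the two events? The computed path shows that along the path C8-C6 and C6-N7 change together.

How high is the barrier, and where does the step end? For the energies, what follows is electronic energy at B3LYP-D3(BJ)/def2-SVP in the gas phase wherever nothing else is named, with each barrier counted from the minimum at the reactant end of the path. The climb to the three-membered arrangement is a 34.8 kcal/mol barrier in electronic energy above the minimum at the reactant end of the path at B3LYP-D3(BJ)/def2-SVP in the gas phase. Beyond the saddle point, the calculation finds a reaction energy in electronic energy between the minima at the two ends of the path at B3LYP-D3(BJ)/def2-SVP in the gas phase that comes to -26.3 kcal/mol.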